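One bond forms and two break in `c1ccccc1CNc1nc(-c2ccccc2[C@@H:5]([O:3][C:8](C)=[O:6])[CH3:7])nc(n1)N>>[OH:6][C:8](C)=[O:3].c1([CH:5]=[CH2:7])c(cccc1)-c1nc(nc(N)n1)NCc1ccccc1`: O6-H7 forms, while O3-C5 and C7-H7 break. The drawing shows a loss of acetic acid from an acetate.

Now for what sits around these atoms. C5 carries the acetate oxygen O3, the methyl carbon C7 and an aryl ring. On the neighbouring carbon of that aryl ring stands a six-membered ring with three nitrogens, and this ring bears an amino group and a benzylamino group. C8 is the carbonyl carbon of the acetate, with O6 as its double-bonded oxygen and O3 as its single-bonded one. In the reactant H7 is one of the three hydrogens on C7; in the product the former H7 is bonded to O6. The two oxygens on C8 swap roles between the drawings: C8-O6 becomes single and C8-O3 becomes a double bond. C5-C7 rises to a double bond as well, and that gives the vinyl group on the aryl ring of the product.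

That is the bookkeeping, and it leaves the practical questions open. How long are the three bonds at the saddle point? How much of each bond is there in that structure?

The reactant shows O3-C5 of length 1.45 Å at the start of the path and a C7-H7 distance of 1.08 Å at the start of the path. The transition state has O6-H7 of length 1.38 Å and O3-C5 at 2.13 Å and C7-H7 at 1.28 Å. For the forming bond, the acid shows O6-H7 at 1.00 Å at the product end of the path.

GFN2-xTB gave the bond orders, of Wiberg's kind. The two breaking bonds carry an O3-C5 bond order of 0.23 at the transition state and a C7-H7 bond order of 0.50. The forming bond carries an O6-H7 bond order of 0.31. The two carbon-oxygen bonds on the acetate carbon show a C8-O6 bond order of 1.37 and a C8-O3 bond order of 1.53. The carbon pair that becomes the vinyl group has a C5-C7 bond order of 1.38.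

What does all this cost, and where do the products lie?

Barriers count from the minimum at the start of the path, as gas-phase free energy (Grimme's treatment of low modes, 298 K, 1 atm). Both energies and geometries were obtained with a neural network potential, OrbMol v2. The potential approximates ωB97M-V in def2-TZVPD. A small network trained on related steps at the potential's target DFT level corrected each electronic energy. The step comes with a barrier of 35.7 kcal/mol. For the overall balance, the computation finds a -2.4 kcal/mol reaction energy between the two end minima, with the products still together as one complex. A single initial conformer stands behind the barrier. A hydrogen bond that is not drawn joins the former H7 to a ring nitrogen at the end. A hydrogen bond that is not drawn joins a hydrogen on nitrogen to O6 at all three points. Thermal terms were taken from the potential without the correction.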